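Which bonds have to be made and broken in `C[Si:5](C)(C)[N:3](c1cc(F)cc(F)c1)[CH:2]=[O:9]>>C[Si:5](C)(C)[O:9]/[CH:2]=[N:3]/c1cc(F)cc(F)c1`? You need one new bond, Si5-O9, and you have to break one old bond, Si5-N3. The step drawn here, read from left to right, is a 1,3-shift of a silyl group from nitrogen to oxygen.

What are you looking at on the left? It is a formamide with a fully substituted nitrogen. N3 has three neighbours: the formyl carbon C2, the silicon atom Si5 and a six-membered carbon ring. Walk round that ring from the carbon bonded to N3, and you find a fluorine on each of the two meta carbons. What about the silicon? Si5 carries three methyl groups, and its fourth bond is the one to N3. The formyl carbon C2 carries one hydrogen and is joined to O9 by a double bond. O9 has C2 as its sole neighbour.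

And on the right? You now have an imidate, a silyl one. O9 has two neighbours, C2 and Si5, and N3 has two neighbours, C2 and the fluorinated ring. What does that do to the bonds at C2? Look at the drawing: C2-O9 drops to a single bond, and N3-C2 rises to a double bond. Which atoms carry the silicon on each side? Nitrogen on the left, oxygen on the right, with C2 lying between those two atoms in both molecules.

The geometries come from B3LYP-D3(BJ)/def2-SVP and stay the same at both levels; electronic energies in the gas phase are used throughout; by reaction energy is meant the difference between the reactant and the product, each at its lowest located minimum. This step's reaction energy is -1.5 kcal/mol at M06-2X/def2-TZVP and -0.3 kcal/mol at ωB97M-V/def2-TZVP: the reaction energy shifts by +1.2 kcal/mol. Over 198 counted steps of this class, the median shift is +0.9 kcal/mol, with eight of ten between +0.5 kcal/mol and +1.4 kcal/mol; among those counted, this step lies inside that span. On a further step of the class, add 0.9 kcal/mol to the value at M06-2X/def2-TZVP, and the result estimates that step's reaction energy at ωB97M-V/def2-TZVP, give or take 0.5 kcal/mol (how far that span reaches from its median); what the margin covers is the shift's spread among the counted steps, not the error of either level. Worked on this step, -1.5 kcal/mol plus 0.9 kcal/mol makes -0.6 kcal/mol; at ωB97M-V/def2-TZVP the calculation gives -0.3 kcal/mol, 0.3 kcal/mol away, inside the margin.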